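I start with the drawing: `COC(=O)c1ccc([C:3]2=[CH:4][C:1](=O)[C@H:6]2OC)cc1>>COC(=O)c1ccc(/[C:3]([CH:4]=[C:1]=O)=[CH:6]\OC)cc1`. The drawn ring has four atoms: C3, C4, C1 and C6. C6 carries a methoxy group and one hydrogen. C1 is the carbonyl carbon right beside it. C4 carries one hydrogen. C3 carries the benzene ring, and that ring has a methyl ester group at the para position.

Now I compare the two sides. On the right the ring is gone, and C1-C6 breaks. C1-C4 rises to a double bond, and the carbonyl oxygen stays on C1. C3-C6 rises to a double bond. C4-C3 drops to a single bond. The methoxy group ends up on an open chain.

As drawn, from left to right, this step is an electrocyclic ring opening of a cyclobutenone to a vinylketene.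

The saddle point and the minima on both sides were optimised at B3LYP-D3(BJ)/def2-SVP. Every other level here is a single point on those geometries. Two questions are open for me. How high is this saddle point? And how far does that number differ from level to level?

Barriers are counted from the reactant at its lowest located minimum; unless something else is named they are given in electronic energy, in the gas phase, at B3LYP-D3(BJ)/def2-SVP. For the level of the geometry itself, the calculation arrives at a barrier in electronic energy above the reactant at its lowest located minimum at B3LYP-D3(BJ)/def2-SVP in the gas phase that comes to 21.8 kcal/mol.

I take the basis set next. That single point delivers a barrier in electronic energy above the reactant at its lowest located minimum at B3LYP-D3(BJ)/6-31G(d)//B3LYP-D3(BJ)/def2-SVP in the gas phase that comes to 22.4 kcal/mol.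

Now I return to the original basis set and swap the functional. This single point yields a barrier in electronic energy above the reactant at its lowest located minimum at PBE0-D3(BJ)/def2-SVP//B3LYP-D3(BJ)/def2-SVP in the gas phase that comes to 24.2 kcal/mol.

Next come the two ends of the step. Which side lies lower, the ring or the open chain? I keep the same sequence of levels. The optimisation level itself assigns the step a reaction energy of -1.3 kcal/mol in electronic energy between the separate, relaxed molecules of the two sides at B3LYP-D3(BJ)/def2-SVP in the gas phase. The single point with the other basis set returns a reaction energy of 0.6 kcal/mol in electronic energy between the separate, relaxed molecules of the two sides at B3LYP-D3(BJ)/6-31G(d)//B3LYP-D3(BJ)/def2-SVP in the gas phase. The last single point leaves me with a reaction energy of 2.5 kcal/mol in electronic energy between the separate, relaxed molecules of the two sides at PBE0-D3(BJ)/def2-SVP//B3LYP-D3(BJ)/def2-SVP in the gas phase.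

Back to the saddle point, and I measure each barrier against the geometry's own level. The basis set comes up again.

Set against B3LYP-D3(BJ)/def2-SVP, B3LYP-D3(BJ)/6-31G(d)//B3LYP-D3(BJ)/def2-SVP moves the barrier, counted from the reactant at its lowest located minimum, by 0.6 kcal/mol, which counts as about the same, both in electronic energy in the gas phase.

Then I take the remaining level.

Set against B3LYP-D3(BJ)/def2-SVP, PBE0-D3(BJ)/def2-SVP//B3LYP-D3(BJ)/def2-SVP raises the barrier, counted from the reactant at its lowest located minimum, by 2.4 kcal/mol, both in electronic energy in the gas phase.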